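Consider the step as drawn, `CC[N+:1]([B-:7](F)(F)[CH2:2][CH:4]=[CH2:8])=[C:5](C)C>>CC[N:1]([B:7](F)F)[C:5](C)(C)[CH2:8][CH:4]=[CH2:2]`. On the left, B7 carries two fluorine atoms and an allyl group, bound through its methylene end C2, and B7 is also joined to N1. N1 bears an ethyl group and is drawn with a double bond to C5, which carries two methyl groups. The formal charges stand on the two neighbours, negative on B7 and positive on N1. The other end of the allyl group, the methylene carbon C8, is drawn with a double bond to C4. On the right, no formal charges remain. C5 now holds its two methyl groups, N1 and C8, while B7 holds its two fluorine atoms and N1.

As drawn, from left to right, this step is a transfer of the allyl group from boron to the imine carbon within the adduct of an allylborane with an imine, over a ring of six, giving an aminoborane.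

From the drawing, C8-C5 forms and C2-B7 breaks in the same step. C4-C2 rises to a double bond, C8-C4 drops to a single bond, and N1-C5 drops to a single bond. At the saddle point, the calculation places the six atoms B7, N1, C5, C8, C4 and C2 in a ring with the shape of a chair.

How high does this saddle point lie above the reactant? Does its height stay at one value when the kind of energy changes? Where does the step end relative to its start?

What follows is electronic energy at ωB97M-V/def2-TZVP on geometries from B3LYP-D3(BJ)/def2-SVP in the gas phase, with each barrier counted from the reactant at its lowest located minimum, wherever nothing else is named. The saddle point presents a 17.1 kcal/mol barrier at ωB97M-V/def2-TZVP//B3LYP-D3(BJ)/def2-SVP in the gas phase, in electronic energy, above the reactant at its lowest located minimum. Zero-point energy enters next, and the step then has a 17.5 kcal/mol barrier at ωB97M-V/def2-TZVP//B3LYP-D3(BJ)/def2-SVP in the gas phase, in electronic energy with zero-point energy, above the reactant at its lowest located minimum. Turning to enthalpy, the calculation arrives at a 16.5 kcal/mol barrier at ωB97M-V/def2-TZVP//B3LYP-D3(BJ)/def2-SVP in the gas phase, in enthalpy, above the reactant at its lowest located minimum. For free energy with harmonic modes, the step shows a 19.4 kcal/mol barrier at ωB97M-V/def2-TZVP//B3LYP-D3(BJ)/def2-SVP in the gas phase, in free energy (harmonic, 1 atm), above the reactant at its lowest located minimum. The treatment of the low modes is another choice within free energy, and it brings a 19.0 kcal/mol barrier at ωB97M-V/def2-TZVP//B3LYP-D3(BJ)/def2-SVP in the gas phase, in free energy (low modes after Grimme, 1 atm), above the reactant at its lowest located minimum.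

One choice remains. The standard state of a free energy names the reference condition of each species, a set pressure for a gas and a set concentration for a dissolved substance. Referred to concentration, the harmonic treatment yields a 19.4 kcal/mol barrier at ωB97M-V/def2-TZVP//B3LYP-D3(BJ)/def2-SVP in the gas phase, in free energy (harmonic, 1 M), above the reactant at its lowest located minimum. On that same footing, the treatment of the low modes yields a 19.0 kcal/mol barrier at ωB97M-V/def2-TZVP//B3LYP-D3(BJ)/def2-SVP in the gas phase, in free energy (low modes after Grimme, 1 M), above the reactant at its lowest located minimum.

Where, then, does the step lead? It ends with a -13.9 kcal/mol reaction energy at ωB97M-V/def2-TZVP//B3LYP-D3(BJ)/def2-SVP in the gas phase, in electronic energy, between the minima at the two ends of the path. It also carries a -12.3 kcal/mol reaction energy at B3LYP-D3(BJ)/def2-SVP in the gas phase, in electronic energy, between the minima at the two ends of the path.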